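`C[NH:6]O.[H]/N=[C:3](\N)[C:4]#N`

The ring of four reacting atoms at the saddle point, N6, H6, C3 and C4, belongs to this reaction: `C[NH:6]O.[H]/N=[C:3](\N)[C:4]#N>>C[N:6](O)[C:4]#N.[H]/N=[CH:3]\N`. The steps classed with this one are steps that start from two molecules, taken from a public data set and computed anew; they share one pattern of bonds with it: a carbon-hydrogen bond forms, a carbon-nitrogen bond forms, a carbon-carbon bond breaks and a hydrogen-nitrogen bond breaks. For the class it counts which bonds change and which of them share an atom, nothing else in the molecules; no member has more than 10 non-hydrogen atoms.

What are the two molecules? The first is a hydroxylamine with a methyl group on its nitrogen. N6 bears that methyl group, a hydroxyl group and the hydrogen H6. The second is an amidine with a cyano group on its central carbon. C3 has three neighbours: an imino nitrogen joined by a double bond, an amino nitrogen joined by a single bond, and C4, joined by a single bond. The imino nitrogen bears one hydrogen and the amino nitrogen bears two. C4 is the carbon of the cyano group, joined to its nitrogen by a triple bond. Neither molecule has a formal charge or a drawn ring.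

Which bonds change? Of the four reacting atoms, N6 and H6 belong to the first molecule, C3 and C4 to the second. Two bonds break, one in each molecule: N6-H6 and C3-C4. Two new bonds join atoms of different molecules: H6-C3 forms and N6-C4 forms.

What is new in the products? N6 now bears the cyano group in place of H6. C3 now bears the former H6 in place of the cyano group, which makes the second product the parent amidine with a hydrogen on its central carbon.

One level throughout, B3LYP-D3(BJ)/def2-SVP, geometries and harmonic frequencies included; 298.15 K, ideal gases at 1 atm each; in this class two molecules meet at the saddle point; each barrier is taken from the separated molecules. Three terms lead from the electronic barrier to the free energy of activation: zero-point energy, thermal enthalpy, and minus the temperature times the entropy, each as a change. This step's barrier: 70.4 kcal/mol in electronic energy, 80.5 kcal/mol in free energy; the correction is +10.1 kcal/mol. +12.7 kcal/mol is the entropy term by itself: where two molecules moved and turned freely, one unit does so at the saddle point, and the rest has become vibration.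

Over 88 counted steps of the class: a median correction of +9.7 kcal/mol, +8.3 kcal/mol to +11.2 kcal/mol for four in five; this step's correction lies inside that range. With 9.7 kcal/mol added, the electronic barrier met the barrier in free energy within 1.5 kcal/mol in at least four of five counted steps; the same serves for a further step of the class. Applied here the rule yields 80.1 kcal/mol, the calculation 80.5 kcal/mol; that leaves 0.4 kcal/mol, which is inside the margin.

How often such an estimate holds was counted on some computed cases of the class; for further cases it may hold less often.

With the geometries unchanged, a better level, ωB97M-V/def2-TZVP, gives this step an electronic barrier of 77.8 kcal/mol.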